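Study notes, reading the groups at the reacting atoms straight off the drawing: `C[N+:8](=[CH2:6])[N-:2]C(=O)C(F)(F)F.COB(OC)[C:1]#[CH:7]>>COB(OC)[C:1]1=[CH:7][N:2](C(=O)C(F)(F)F)[N:8](C)[CH2:6]1`. As drawn, from left to right, this step is a 1,3-dipolar cycloaddition of an azomethine imine to an alkyne. The left reactant, `[CH2:6]=[N+:8](C)[N-:2]C(=O)C(F)(F)F`, has its reacting atoms at the two ends of a three-atom chain, C6 and N2, with N8 in the middle. C6 is a methylene end, double-bonded to N8. N8 carries the positive formal charge and a methyl group. N2 carries the negative formal charge and a trifluoroacetyl group, whose carbonyl carbon is bonded directly to N2. The other reactant, `[CH:7]#[C:1]B(OC)OC`, is a terminal alkyne. C1 is its boron-bearing carbon, with two methoxy groups on the boron, and C7 is the terminal carbon with one hydrogen. The product side holds one molecule, `COB(OC)[C:1]1=[CH:7][N:2](C(=O)C(F)(F)F)[N:8](C)[CH2:6]1`, with a five-membered ring. Two bonds are new: C6-C1 forms between the methylene end and the boron-bearing carbon, and N2-C7 forms between the acylated nitrogen and the terminal carbon. The ring runs C1, C7, N2, N8, C6. No pair of bonded atoms on the left is unbonded on the right. C6-N8 drops to a single bond. C1-C7, drawn triple in the alkyne, is drawn double in the product. Neither nitrogen carries a formal charge on the product side. Every atom of both reactants turns up in the product, and no small molecule leaves. A single level serves throughout, B3LYP-D3(BJ)/def2-SVP in the gas phase, for geometries and harmonic frequencies too; the two reaction energies told here are taken between the separate, relaxed molecules of the two sides, as the product side's energy less the reactant side's; in this class two molecules become one. The electronic reaction energy of this step, -58.7 kcal/mol, becomes -54.4 kcal/mol with zero-point energy: the correction amounts to +4.3 kcal/mol. Zero-point energy is what vibrations hold even at absolute zero; one molecule made from two has more vibrations than the two had together. Leaving the class aside and counting all 22,029 computed steps in which two molecules become one, none larger than 28 non-hydrogen atoms, +4.5 kcal/mol is the median correction, and from +3.4 kcal/mol to +5.6 kcal/mol lie four in five; for a similar step of a class not counted here: add 4.5 kcal/mol to its electronic reaction energy; margin 1.1 kcal/mol. That count is mostly of cycloadditions, though, and a whole class of any kind can lie outside its margin. Set apart as this class, 137 counted steps show a median correction of +4.4 kcal/mol, with +4.0 kcal/mol to +4.7 kcal/mol for four in five; this step lies inside that range. To estimate the reaction energy with zero-point energy of a further step of this class, add 4.4 kcal/mol to its electronic reaction energy and allow 0.4 kcal/mol, as far as that range reaches from the median; both margins are on the correction between the two kinds of energy, neither on the level's own error. The coarser rule, worked on this step, gives -54.2 kcal/mol where the calculation has -54.4 kcal/mol: 0.2 kcal/mol apart, inside the coarser rule's margin of 1.1 kcal/mol. The class's rule on this step: -58.7 kcal/mol plus 4.4 kcal/mol gives -54.3 kcal/mol, 0.1 kcal/mol from the computed -54.4 kcal/mol, inside the class's margin of 0.4 kcal/mol; here the class's rule comes nearer. B3LYP-D3(BJ)/def2-SVP puts this step's electronic reaction energy too low: on the same geometries ωB97M-V/def2-TZVP gives -55.7 kcal/mol.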